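Bonds to make and break in `C/[C:8](O)=[C:6](/C)[NH:7][CH:1]=O>>[H]/[N:7]=[C:6](/C)[C:8](C)(O)[CH:1]=O`: C8-C1 is the one to make, N7-C1 the one to break. By its class are meant the steps of two public data sets, computed anew, that share its pattern of bonds formed, broken and changed in order between the same elements.

The reactant is an open chain. At its centre stands the double bond between C8 and C6. C8 carries a methyl group and a hydroxyl group, which makes the molecule an enol at that end. C6 carries a methyl group and N7. N7 carries one hydrogen and the formyl carbon C1, and C1 has its own hydrogen and a double bond to oxygen, so N7 and C1 belong to a formamide unit. C1 and C8 share no bond in the reactant: the chain between them runs through N7 and C6.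

This single step shifts the formyl group from N7 to C8. N7-C1 breaks. C8-C1 forms. N7-C6 rises to a double bond. C8-C6 drops to a single bond. At the saddle point the reacting atoms C1, N7, C6 and C8 form a ring of four atoms. The hydrogen on N7, the hydroxyl group on C8 and both methyl groups stay on their atoms as drawn, and the hydrogen and oxygen of the formyl group stay on C1.

The product is again an open chain. It is an imine at N7 and C6, with N7 bearing just its hydrogen and the double bond to C6. C8 now bears four groups: its methyl group, its hydroxyl group, C6 and the formyl group, which is an aldehyde on C8.

Barriers from the minimum at the reactant end of the path, in electronic energy, in the gas phase, on geometries optimised at B3LYP-D3(BJ)/def2-SVP. This step's barrier is 70.5 kcal/mol at B3LYP/def2-SVP and 69.5 kcal/mol at B3LYP-D3(BJ)/def2-SVP: it moves by -1.0 kcal/mol. That move has a median of -0.1 kcal/mol in its class (196 steps computed alike) and runs from -1.3 kcal/mol to +0.7 kcal/mol in eight of ten: this step lies inside that span. Between B3LYP/def2-SVP and B3LYP-D3(BJ)/def2-SVP the class's median move is small, -0.1 kcal/mol: on a next step of this class computed alike it is the allowance that counts: 1.2 kcal/mol around the barrier at B3LYP/def2-SVP with the median added, as in eight of ten or more of these steps. For this step the sum is 70.4 kcal/mol and the barrier at B3LYP-D3(BJ)/def2-SVP 69.5 kcal/mol: 0.9 kcal/mol apart, within the allowance; taken as it is, the barrier at B3LYP/def2-SVP misses that at B3LYP-D3(BJ)/def2-SVP by 1.0 kcal/mol; this step is one of the 196 steps counted.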